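`[N-:4]=[N+:2]=[O:6].CC(C)(C)O[C:7](C)=[CH2:5]>>CC(C)(C)O[C@:7]1(C)[N:4]=[N:2][O:6][CH2:5]1`

`[N-:4]=[N+:2]=[O:6].CC(C)(C)OC(=O)[C:7](C)=[CH2:5]>>CC(C)(C)OC(=O)[C@@:7]1(C)[N:4]=[N:2][O:6][CH2:5]1`

As drawn, from left to right, either reaction is a 1,3-dipolar cycloaddition of nitrous oxide to an alkene.

The single change between the two structures is the group on C7: the tert-butoxy member carries a tert-butoxy group there, attached through its ether oxygen, and the tert-butoxycarbonyl member carries a tert-butoxycarbonyl group, attached through its carbonyl carbon. The rest of the two drawings is identical. One partner is nitrous oxide, a chain of three atoms with N2 at its centre, formally positive, and N4 at one end, formally negative, and O6 at the other. The other partner is an alkene whose double bond joins C5, a terminal methylene carbon, to C7, which also bears a methyl group. In both reactions two bonds form, O6-C5 and N4-C7, and each joins an end of the chain to an end of the alkene. C5-C7 drops to a single bond, and O6-N2 drops to a single bond. The varied group therefore stands directly on a reacting atom, the carbon at which N4-C7 forms. Each product is a five-membered ring, running C7, N4, N2, O6, C5, with a double bond between N4 and N2. In it, C7 is a ring carbon bearing the methyl group and the varied group.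

The barriers are told at B3LYP-D3(BJ)/def2-SVP, in the gas phase, all of them; the zero of both barriers is the separated molecules; gaps of 1.0 kcal/mol or less are left uncalled; the geometries come from B3LYP-D3(BJ)/def2-SVP for both kinds of energy, the harmonic frequencies from the same level; the zero-point-corrected energy is the electronic energy plus the zero-point energy of the harmonic vibrations.

In electronic energy the barrier is 28.1 kcal/mol for the tert-butoxy member and 23.4 kcal/mol for the tert-butoxycarbonyl member; the tert-butoxycarbonyl member's is the lower by 4.7 kcal/mol.

For the tert-butoxy member the barrier in the zero-point-corrected energy is 29.2 kcal/mol, for the tert-butoxycarbonyl member it is 24.3 kcal/mol, a gap of 4.9 kcal/mol with the tert-butoxycarbonyl member as the lower.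

The change from electronic energy to the zero-point-corrected energy moves the tert-butoxy member's barrier by +1.1 kcal/mol and the tert-butoxycarbonyl member's by +0.9 kcal/mol; the tert-butoxycarbonyl member's barrier less the tert-butoxy member's makes a gap of -4.7 kcal/mol before the change and of -4.9 kcal/mol after, a move of 0.2 kcal/mol.

Over 107 counted pairs, made of 124 reactions of this class, by size, the median move is 1.0 kcal/mol for a barrier and 0.1 kcal/mol for a gap, and eight gaps of ten move by 0.2 kcal/mol or less; among the 56 pairs with a called gap in electronic energy the order is the same in the zero-point-corrected energy for 54, the other way round for none and too close to call for 2; this pair is one of those counted.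

With a further pair of the class in view, carry the gap over from electronic energy to the zero-point-corrected energy unchanged and allow 0.2 kcal/mol, which covers eight cases of ten; a single barrier is another matter: its median move, 1.0 kcal/mol, is at least twice the gap's, 0.1 kcal/mol; the 0.2 kcal/mol comes from the spread of the gaps' moves and holds nothing of the error of the harmonic treatment.

The gap of this pair moves by 0.2 kcal/mol, which lies within the 0.2 kcal/mol of eight in ten; the pair's order holds: the tert-butoxycarbonyl member has the lower barrier in electronic energy and in the zero-point-corrected energy.

How often such an estimate holds was counted on some computed cases of the class; for further cases it may hold less often.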